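What can be read off the drawings, before any calculation? Furan, `[cH:3]1[cH:4][cH:6]o[cH:1]1`, is the same in both reactions, and its two carbons beside the oxygen are C1 and C6. The partner in the chloro member is `N#C/[CH:2]=[CH:7]/Cl`, and the partner in the trifluoromethyl member is `N#C/[CH:2]=[CH:7]/C(F)(F)F`. Each alkene carries a cyano group on C2, and the group that varies stands on C7. That puts the change directly on a reacting atom. C1-C7 forms at that carbon, and C6-C2 forms at the other alkene carbon. C2-C7 drops to a single bond, and C4-C3 rises to a double bond. The product has an oxygen bridge between C1 and C6 in both cases.

What should such a change do to the barrier? The forecaster reasoned that the barrier would depend chiefly on how strongly the alkene would be activated. It expected the cyano group to do most of that work in both members. The forecaster reasoned that a trifluoromethyl group would withdraw strongly through the sigma framework. A chloro group should also withdraw, but its lone pairs would push back into the pi system. The forecaster concluded that the trifluoromethyl member would have the lower barrier, and it guessed a size for the gap.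

What follows is electronic energy at ωB97M-V/def2-TZVP on geometries from B3LYP-D3(BJ)/def2-SVP in the gas phase wherever nothing else is named, with each barrier counted from the separated molecules. The blind forecast that the trifluoromethyl member would have the lower barrier holds: the barrier in electronic energy above the separated molecules at ωB97M-V/def2-TZVP//B3LYP-D3(BJ)/def2-SVP in the gas phase for the chloro member, 20.1 kcal/mol, is higher than that for the trifluoromethyl member, 15.3 kcal/mol. On the size of the gap, the blind forecast of 2.0 kcal/mol for the gap by which the trifluoromethyl member would lie below the other, both barriers taken in electronic energy above the separated molecules at ωB97M-V/def2-TZVP//B3LYP-D3(BJ)/def2-SVP in the gas phase, came out 2.8 kcal/mol too small. How wide is that gap in plain figures? In the calculation, the barrier in electronic energy above the separated molecules at ωB97M-V/def2-TZVP//B3LYP-D3(BJ)/def2-SVP in the gas phase of the chloro member lies 4.8 kcal/mol above that of the trifluoromethyl member.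

A gap between two barriers says nothing yet about the transition states themselves, and those have to be examined one at a time. The terms for that come here: by bond order is meant the Wiberg bond order in the IAO basis, by charge the IAO charge, at B3LYP-D3(BJ)/def2-SVP. The change stands on C7, and the next bond to ask about is C1-C7. Then comes C6-C2, whose carbons carry no varied group. How far has each bond come in each member, and what charge do the other reacting carbons bear? The two members are about the same in the share of its change in bond order that C6-C2 has made, the share of its change in bond order that C1-C7 has made, the charge on C6, the charge on C1 and the charge on C2, all at the transition state. Where on the path do the two saddle points stand? The transition state is central in both members.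

One reacting atom remains to be checked, the carbon that bears the varied group: the charge on C7 at the transition state of the chloro member, -0.13 e, is more positive than that at the transition state of the trifluoromethyl member, -0.18 e.

Where does the step end, once both new bonds are made? The reaction energy in electronic energy between the separate, relaxed molecules of the two sides at ωB97M-V/def2-TZVP//B3LYP-D3(BJ)/def2-SVP in the gas phase for the chloro member, -14.4 kcal/mol, is higher than that for the trifluoromethyl member, -17.7 kcal/mol.

A sceptic also has to ask what the barriers look like at the level that supplied the geometries. The barrier in electronic energy above the separated molecules at B3LYP-D3(BJ)/def2-SVP in the gas phase for the chloro member, 17.5 kcal/mol, is higher than that for the trifluoromethyl member, 12.0 kcal/mol.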